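The reaction as drawn is `Fc1cc(F)cc(/[N:7]=[CH:5]/[CH:2]=[N+:1]=[N-:8])c1>>Fc1cc(F)cc(-[n:7]2[n:8][n:1][cH:2][cH:5]2)c1`. The imine nitrogen N7 carries a phenyl ring with two fluorine atoms. C5 is the imine carbon, and C2 beside it is the diazo carbon, which holds N1 and, at the end of the chain, N8. C5 and C2 each carry one hydrogen. As drawn, from left to right, this step is a ring closure of an alpha-diazoimine to a 1,2,3-triazole. The N7-N8 bond forms. The ring of the product has five members, three nitrogens and two carbons.

The forecaster reasoned that the lone pair on N7 would attack N8 of the polarized diazo group. It reasoned that the lowest minimum of the reactant would be an extended form, so part of the barrier should be the conformational cost of bringing N7 toward N8. The forecaster expected the fluorinated aryl group on N7 to raise the barrier slightly. The forecaster also expected a strongly exothermic step because a high-energy diazo compound should give way to the aromatic triazole.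

For the energies that follow, barriers are counted from the reactant at its lowest located minimum; unless something else is named they are given in electronic energy, in the gas phase, at ωB97M-V/def2-TZVP//B3LYP-D3(BJ)/def2-SVP. The calculation arrives at a 9.9 kcal/mol barrier in electronic energy above the reactant at its lowest located minimum at ωB97M-V/def2-TZVP//B3LYP-D3(BJ)/def2-SVP in the gas phase. The blind forecast of 14.0 kcal/mol for the barrier in electronic energy above the reactant at its lowest located minimum at ωB97M-V/def2-TZVP//B3LYP-D3(BJ)/def2-SVP in the gas phase lies 4.1 kcal/mol over the calculated value.

The same saddle point can be quoted in other kinds of energy. With the zero-point term, the climb stands at a 9.9 kcal/mol barrier in electronic energy with zero-point energy above the reactant at its lowest located minimum at ωB97M-V/def2-TZVP//B3LYP-D3(BJ)/def2-SVP in the gas phase. The enthalpy count gives a 9.2 kcal/mol barrier in enthalpy above the reactant at its lowest located minimum at ωB97M-V/def2-TZVP//B3LYP-D3(BJ)/def2-SVP in the gas phase. Free energy brings a 10.6 kcal/mol barrier in free energy (harmonic, 1 atm) above the reactant at its lowest located minimum at ωB97M-V/def2-TZVP//B3LYP-D3(BJ)/def2-SVP in the gas phase. Going from electronic energy to free energy (harmonic, 1 atm) at B3LYP-D3(BJ)/def2-SVP in the gas phase moves the barrier, counted from the reactant at its lowest located minimum, by 0.7 kcal/mol, which counts as about the same. Low modes treated after Grimme give a 10.5 kcal/mol barrier in free energy (low modes after Grimme, 1 atm) above the reactant at its lowest located minimum at ωB97M-V/def2-TZVP//B3LYP-D3(BJ)/def2-SVP in the gas phase.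

A standard state is the reference to which a free energy refers: a fixed pressure for a gas, a fixed molar concentration for a dissolved species. On the molar reference, the harmonic treatment gives a 10.6 kcal/mol barrier in free energy (harmonic, 1 M) above the reactant at its lowest located minimum at ωB97M-V/def2-TZVP//B3LYP-D3(BJ)/def2-SVP in the gas phase. The Grimme treatment on that reference gives a 10.5 kcal/mol barrier in free energy (low modes after Grimme, 1 M) above the reactant at its lowest located minimum at ωB97M-V/def2-TZVP//B3LYP-D3(BJ)/def2-SVP in the gas phase.

The count can also start elsewhere. The minimum at the reactant end of the path is a starting point of its own, and from it the climb comes to a 9.9 kcal/mol barrier in electronic energy above the minimum at the reactant end of the path at ωB97M-V/def2-TZVP//B3LYP-D3(BJ)/def2-SVP in the gas phase. That matches the barrier from the lowest located minimum, so at this level the forecaster's guess of an added conformational cost did not hold.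

The step leads to the triazole. The geometry level has a -16.8 kcal/mol reaction energy in electronic energy between the minima at the two ends of the path at B3LYP-D3(BJ)/def2-SVP in the gas phase. The path ends with a -21.2 kcal/mol reaction energy in electronic energy between the minima at the two ends of the path at ωB97M-V/def2-TZVP//B3LYP-D3(BJ)/def2-SVP in the gas phase. The two sides show a -21.2 kcal/mol reaction energy in electronic energy between the separate, relaxed molecules of the two sides at ωB97M-V/def2-TZVP//B3LYP-D3(BJ)/def2-SVP in the gas phase. The blind forecast of -40.0 kcal/mol for the reaction energy in electronic energy between the separate, relaxed molecules of the two sides at ωB97M-V/def2-TZVP//B3LYP-D3(BJ)/def2-SVP in the gas phase lies 18.8 kcal/mol under the calculated value.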